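What is the barrier of this step, and how does its value change with the kind of energy and with the starting point of the count?

The reaction as drawn is `C=CC[N+:1](=[CH2:6])[O-:9].O=C/[CH:4]=[CH:8]/C(F)(F)F>>C=CC[N:1]1[CH2:6][C@H:8](C(F)(F)F)[C@@H:4](C=O)[O:9]1`. In the nitrone, N1 carries an allyl group and the formal positive charge, C6 is a methylene end doubly bonded to N1, and O9 is bonded to N1 and carries the formal negative charge. In the alkene, the double bond C8-C4 has a formyl group on C4 and a trifluoromethyl group on C8. Two bonds form, C6-C8 and O9-C4, and N1, C6, C8, C4 and O9 close into a ring of five atoms. C6-N1 drops to a single bond, and C8-C4 drops to a single bond. As drawn, from left to right, this step is a 1,3-dipolar cycloaddition of a nitrone to an alkene. The transition state of this path is endo, with the formyl group as reference group, and s-cis.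

How high does this saddle point stand, which number belongs to which kind of energy, and from which zero is it counted? Throughout, energies are given in electronic energy at ωB97M-V/def2-TZVP//B3LYP-D3(BJ)/def2-SVP in the gas phase and a barrier is counted from the separated molecules, unless something else is named.

The bare electronic energy of the saddle point gives a barrier of 2.9 kcal/mol in electronic energy above the separated molecules at ωB97M-V/def2-TZVP//B3LYP-D3(BJ)/def2-SVP in the gas phase. With the vibrational ground state included, the step has a barrier of 4.6 kcal/mol in electronic energy with zero-point energy above the separated molecules at ωB97M-V/def2-TZVP//B3LYP-D3(BJ)/def2-SVP in the gas phase. The next kind of energy brings a barrier of 4.0 kcal/mol in enthalpy above the separated molecules at ωB97M-V/def2-TZVP//B3LYP-D3(BJ)/def2-SVP in the gas phase.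

The free energy of activation is the free-energy difference between the saddle point and the chosen starting point, the quantity that enters a rate expression. The calculation places the step at a barrier of 18.1 kcal/mol in free energy (harmonic, 1 atm) above the separated molecules at ωB97M-V/def2-TZVP//B3LYP-D3(BJ)/def2-SVP in the gas phase. The treatment of the low modes then leads to a barrier of 18.7 kcal/mol in free energy (low modes after Grimme, 1 atm) above the separated molecules at ωB97M-V/def2-TZVP//B3LYP-D3(BJ)/def2-SVP in the gas phase. A change of standard state leads to a barrier of 16.2 kcal/mol in free energy (harmonic, 1 M) above the separated molecules at ωB97M-V/def2-TZVP//B3LYP-D3(BJ)/def2-SVP in the gas phase. With the low modes treated after Grimme, the same change leads to a barrier of 16.8 kcal/mol in free energy (low modes after Grimme, 1 M) above the separated molecules at ωB97M-V/def2-TZVP//B3LYP-D3(BJ)/def2-SVP in the gas phase.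

From where is the barrier counted? The two partners also form a complex at the reactant end of the path, and this minimum is a second zero. From it the step has a barrier of 11.9 kcal/mol in electronic energy above the complex of the two partners at ωB97M-V/def2-TZVP//B3LYP-D3(BJ)/def2-SVP in the gas phase. The same zero gives a barrier of 13.5 kcal/mol in free energy (low modes after Grimme, 1 M) above the complex of the two partners at ωB97M-V/def2-TZVP//B3LYP-D3(BJ)/def2-SVP in the gas phase. Counted from the complex of the two partners the barrier in electronic energy at B3LYP-D3(BJ)/def2-SVP in the gas phase is 12.8 kcal/mol higher than counted from the separated molecules. One caution: in a basis of this size each partner borrows the other's basis functions once the two are close, which lowers the complex and the transition state by a few kcal/mol against the separated molecules (basis-set superposition).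

The step has a reaction energy that comes to -28.0 kcal/mol in electronic energy between the minima at the two ends of the path at ωB97M-V/def2-TZVP//B3LYP-D3(BJ)/def2-SVP in the gas phase. It also has a reaction energy that comes to -20.3 kcal/mol in electronic energy between the minima at the two ends of the path at B3LYP-D3(BJ)/def2-SVP in the gas phase.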